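I read the drawing before any number. At the reactant end of the path the two partners stand with every bond as drawn: `COC(=O)[N-:4]/[N+:8](C)=[N:9]/C.CS[C:7]#[CH:3]>>COC(=O)[N:4]1[N:8](C)[N:9](C)[CH:3]=[C:7]1SC`. In `C/[N:9]=[N+:8](\C)[N-:4]C(=O)OC` three nitrogens form a chain. N4 carries the methyl ester group and a formal negative charge, N8 carries a methyl group and a formal positive charge, and N9, doubly bonded to N8, carries the other methyl group. The other partner, `[CH:3]#[C:7]SC`, is an alkyne with a hydrogen on C3 and a methylthio group on C7.

The step drawn here, read from left to right, is a 1,3-dipolar cycloaddition of an azimine to an alkyne.

In the product, `COC(=O)[N:4]1[C:7](SC)=[CH:3][N:9](C)[N:8]1C`, a five-membered ring holds N4, N8, N9, C3 and C7. Two bonds must form: N9-C3 forms, joining N9 to the carbon with the hydrogen, and N4-C7 forms, joining N4 to the carbon with the sulfur. The ends of the nitrogen chain, N4 and N9, are the atoms that reach the alkyne, and N8 in the middle takes no new bond. N9-N8 drops to a single bond, and C3-C7 drops to a double bond. N4 and N8 carry no formal charge in the product, and each nitrogen of the ring has three bonds. The ester group stays on N4, the methyl groups stay on N8 and N9, and the sulfur group stays on C7.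

The timing and the height of the climb lie outside the drawing, and for those I turn to the calculation. For following the bonds, the bond orders are of Wiberg's kind, in the IAO basis. For the path itself, energies are given in electronic energy at B3LYP-D3(BJ)/def2-SVP in the gas phase, unless something else is named, and a barrier is counted from the complex of the two partners.

The atoms to watch on the climb are N9 and C3 on one side, N4 and C7 on the other. 26% into the stretch of the path in which the bonds change, the electronic energy at B3LYP-D3(BJ)/def2-SVP in the gas phase stands at 16.4 kcal/mol above the complex of the two partners; N9-C3 is 2.09 Å long (bond order 0.29), N4-C7 is 2.57 Å long (0.13).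

Where does the transition state lie? The transition state comes at 33% of the stretch of the path in which the bonds change. The calculation gives that saddle point a 17.2 kcal/mol barrier in electronic energy above the complex of the two partners at B3LYP-D3(BJ)/def2-SVP in the gas phase. Computed again on the same geometry, the saddle point has a 22.5 kcal/mol barrier in electronic energy above the complex of the two partners at ωB97M-V/def2-TZVP//B3LYP-D3(BJ)/def2-SVP in the gas phase.

How far have the two new bonds come there? The two forming bonds have made 29% of their change in bond order at the transition state, on average: by that measure (under 40% early, over 60% late) it is early; where it lies on the way, in per cent of the stretch, is another measure.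

Do N9-C3 and N4-C7 change together, or one after the other? Along the path N4-C7 lags behind N9-C3. The path has a single stage.

Past the saddle point, look again at N9 and C3, then at N4 and C7. 75% into the stretch of the path in which the bonds change, the electronic energy at B3LYP-D3(BJ)/def2-SVP in the gas phase stands at 8.3 kcal/mol below the complex of the two partners; N9-C3 is 1.41 Å long (bond order 1.11), N4-C7 is 2.08 Å long (0.52). At 75% of that stretch the path is not yet at its end: the energy there lies 43.0 kcal/mol above the minimum at the product end of the path. The step as a whole has a reaction energy of -51.3 kcal/mol in electronic energy between the minima at the two ends of the path at B3LYP-D3(BJ)/def2-SVP in the gas phase.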